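On seeing the structures, the forecaster thought of an intramolecular hydrogen transfer and expected its cost to lie in the product. Before going through that reasoning, here is what the drawing says. The reactant is `C=C/N=N\CO`, with labels `OC/N=[N:1]\C=[CH2:4]`. The product is `[H]/[C-:4]=C/[NH+:1]=N\CO`. H4 starts on the terminal vinyl carbon C4 and ends on the azo nitrogen N1, the nitrogen that carries the vinyl group. That means C4-H4 breaks and N1-H4 forms, and no other bond is on the list. As drawn, the product carries a formal negative charge on C4 and a formal positive charge on N1. The hydroxymethyl group hangs on the other azo nitrogen and keeps its bonds.

Now the forecast, kept short for my own later use. The forecaster reasoned that the lone pair left behind on C4 would lie where the pi system could give it no help. It thought that the positive charge on N1 would find little support from its neighbours. The forecaster argued that separating charge with no solvent around would be costly, so the product should lie high above the reactant. From there the forecaster inferred that the saddle point should look like the product, with the hydrogen mostly handed over by then. The barrier was expected to exceed the reaction energy only slightly, and the forecaster assumed that the excess would come from the cramped cyclic arrangement and from poor overlap between the breaking bond and the nitrogen lone pair. For the geometry it guessed a clearly stretched bond from carbon to hydrogen and an already short bond from nitrogen to hydrogen.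

On to the calculation, geometry to begin with. The reacting atoms form a ring of four atoms at the saddle point. The starting structure has C4-H4 at 1.09 Å at the reactant end of the path. The optimised saddle point has C4-H4 at 1.58 Å at the transition state. For this breaking bond, the forecast of 1.48 Å for C4-H4 came out 0.10 Å too short, which counts as a hit. The forming bond is found as N1-H4 at 1.23 Å, and it settles as N1-H4 at 1.04 Å at the product end of the path. The blind forecast of 1.22 Å for N1-H4 at the transition state came out 0.01 Å too short, which counts as a hit.

Next the energy, which needs a convention: barriers are counted from the minimum at the reactant end of the path; unless something else is named they are given in electronic energy, in the gas phase, at B3LYP-D3(BJ)/def2-SVP. The climb comes out as a barrier in electronic energy above the minimum at the reactant end of the path at B3LYP-D3(BJ)/def2-SVP in the gas phase that comes to 57.9 kcal/mol. Set against that number, the blind forecast of 60.0 kcal/mol for the barrier in electronic energy above the minimum at the reactant end of the path at B3LYP-D3(BJ)/def2-SVP in the gas phase came out 2.1 kcal/mol too high. The end point of the path defines a 49.1 kcal/mol reaction energy in electronic energy between the minima at the two ends of the path at B3LYP-D3(BJ)/def2-SVP in the gas phase. At this level, the barrier exceeds the reaction energy by more than the slight margin the forecaster expected.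

Last question for these notes: where on the way from reactant to product does the saddle point sit? A note on terms: by bond order is meant the Wiberg bond order in the IAO basis, by charge the IAO charge. The saddle point shows an N1-H4 bond order of 0.52 at the transition state and a C4-H4 bond order of 0.35. In terms of progress, N1-H4 has made 63% of its change in bond order, and C4-H4 has made 66% of its change in bond order. On average the two forming and breaking bonds stand at 65% of their change in bond order. As to the position of the saddle point, the blind forecast that the transition state would be late holds: the saddle point is late.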